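In the reaction `CC[C@@H:7]([C:1](C)=[O:8])[Si:3](C)(C)C>>CC/[CH:7]=[C:1](/C)[O:8][Si:3](C)(C)C`, the carbon C7 carries a trimethylsilyl group through Si3, an ethyl group, one hydrogen and the carbonyl carbon C1.

As drawn, from left to right, this step is a 1,3-shift of a silyl group from carbon to oxygen.

The reactant is a ketone with a silicon group on the carbon next to the carbonyl. C1 bears a methyl group and is double-bonded to O8. C7 holds four different groups and is drawn as a stereocentre with a defined configuration. Si3 bears three methyl groups, and its fourth bond runs to C7. On the left, Si3 and O8 are not bonded to each other: the connection between them runs through C7 and C1, along the chain Si3, C7, C1, O8.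

Reactant and product are isomers, and the step needs no other partner. Four atoms carry all the changes, and the ethyl group, the methyl group on C1 and the hydrogen on C7 stay bonded as they were. The three methyl groups on silicon also stay in place and travel with Si3. In the same step, Si3-C7 breaks, Si3-O8 forms, C7-C1 rises to a double bond and C1-O8 drops to a single bond.

The product is a silyl enol ether. C7 now bears the ethyl group and the hydrogen and is no longer a stereocentre. C1 bears the methyl group and O8, and O8 bears the silicon. As drawn, the ethyl group and the methyl group lie on opposite sides of the new double bond.

Barriers from the reactant at its lowest located minimum, in electronic energy, in the gas phase, on geometries optimised at B3LYP-D3(BJ)/def2-SVP.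

This step's barrier reads 37.8 kcal/mol at B3LYP-D3(BJ)/def2-SVP and 36.2 kcal/mol at B3LYP-D3(BJ)/def2-TZVP, a move by -1.6 kcal/mol.

Eight of ten of the 83 steps of its class computed alike show a move between -2.1 kcal/mol and -1.2 kcal/mol, with a median of -1.6 kcal/mol: this step lies inside that span.

What to allow for on a next step of this class computed alike: 0.5 kcal/mol around the barrier at B3LYP-D3(BJ)/def2-SVP with the class's median added, as in eight of ten or more of these steps.

For this step the sum is 36.2 kcal/mol and the barrier at B3LYP-D3(BJ)/def2-TZVP 36.2 kcal/mol: 0.0 kcal/mol apart, within the allowance; with nothing added the two barriers lie 1.6 kcal/mol apart; this step is one of the 83 steps counted.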